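`CC[C:2]1=[CH:3][C@@H:4](C)[C:8](=[O:6])[CH2:5]1>>CC[C:2](/[CH:3]=[CH:4]/C)=[CH2:5].[C-:8]#[O+:6]`

`C[C@H:4]1[CH:3]=[C:2](C=O)[CH2:5][C:8]1=[O:6]>>C/[CH:4]=[CH:3]/[C:2](C=O)=[CH2:5].[C-:8]#[O+:6]`

The two reactions drawn here belong to one class: read from left to right, each is a cheletropic loss of carbon monoxide from a cyclic ketone to a diene.

The one change between the two structures is the group on C2: an ethyl group in the ethyl member, a formyl group in the formyl member. Each starting material is a five-membered ring ketone with one double bond in the ring. Going round the ring, C2 is double-bonded to C3, and C3 is joined to C4, which carries a methyl group. C4 is joined to the carbonyl carbon C8, which bears O6, and C8 to the methylene carbon C5, which is joined back to C2. In both members C4-C8 and C5-C8 break. C3-C2 drops to a single bond, while C4-C3 and C2-C5 each rise to a double bond and C8-O6 rises to a triple bond. The changed group sits on C2, which keeps all its neighbours and is bonded directly to C5, an atom that loses its bond to C8. The products are carbon monoxide, from C8 and O6, and an open-chain diene that keeps the group on C2.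

One set of geometries, from B3LYP-D3(BJ)/def2-SVP, serves both levels; the zero of both barriers is the reactant at its lowest located minimum; no lower barrier is named where the two lie within 1.0 kcal/mol; all barriers here are electronic energies in the gas phase.

At B3LYP-D3(BJ)/def2-SVP one finds a barrier of 52.8 kcal/mol for the ethyl member and of 49.6 kcal/mol for the formyl member; the gap is 3.2 kcal/mol, and the lower barrier is the formyl member's.

The barriers at ωB97M-V/def2-TZVP are 55.6 kcal/mol for the ethyl member and 52.9 kcal/mol for the formyl member; the formyl member's is the lower by 2.7 kcal/mol.

Going from B3LYP-D3(BJ)/def2-SVP to ωB97M-V/def2-TZVP, the barrier of the ethyl member moves by +2.8 kcal/mol, that of the formyl member by +3.3 kcal/mol: the gap (the formyl member's barrier less the ethyl member's) goes from -3.2 kcal/mol to -2.7 kcal/mol and so moves by 0.5 kcal/mol.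

Across 320 counted pairs of 264 reactions in this class, the same change of level moves a barrier by 2.5 kcal/mol in the median and a pair's gap by 0.4 kcal/mol, sizes without sign; eight of ten gaps move by 0.8 kcal/mol or less; 131 of the pairs have a gap that is called at B3LYP-D3(BJ)/def2-SVP: at ωB97M-V/def2-TZVP the order is kept in 107 of these, turned round in none and too close to call in 24; this pair is among those counted.

With a further pair of the class in view, the gap at ωB97M-V/def2-TZVP is usually found within 0.8 kcal/mol of the gap at B3LYP-D3(BJ)/def2-SVP; a single barrier is another matter: its median move, 2.5 kcal/mol, is at least twice the gap's, 0.4 kcal/mol; these numbers leave aside how near either level comes to the truth.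

The gap of this pair moves by 0.5 kcal/mol, which lies within the 0.8 kcal/mol that covers eight cases of ten; the formyl member has the lower barrier at B3LYP-D3(BJ)/def2-SVP and at ωB97M-V/def2-TZVP alike: the order holds.

How often such an estimate holds was counted on some computed cases of the class; for further cases it may hold less often.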